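Note to self, start with the drawing, `C[C:1]#[N+:6][C-:3](c1cccc(Cl)c1)[CH:9]=[CH2:2]>>C[C:1]1=[N:6][C:3](c2cccc(Cl)c2)=[CH:9][CH2:2]1`: a methyl group sits on C1, and C1 has just one other neighbour, N6, joined to it by a triple bond. N6 carries a formal plus charge, and the next atom along, C3, carries a formal minus charge. C3 bears two groups besides N6. One is a phenyl ring with a chlorine meta to the ring carbon bonded to C3. The other is a vinyl group, with C9 as its inner carbon, holding one hydrogen, and C2 as its terminal methylene end. The reactant is an open chain that runs from C1 through N6, C3 and C9 to C2, and its two ends are the atoms to watch. In the reaction, C1-C2 forms and joins those two ends. C1-N6 drops from a triple to a double bond. C3-C9 rises to a double bond, and C9-C2 drops to a single bond. The product is a neutral five-membered ring with one nitrogen in it. C2 is now the ring's methylene carbon, bonded to C1 and C9.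

For this reaction's class there is a card (the numbers of one class's reactions, counted together), made from 42 reactions that we computed ourselves; as drawn, each is a 1,5-electrocyclisation of a C-vinyl nitrile ylide; without exception they start from a C-vinyl nitrile ylide with methyl on the nitrile carbon and a second group on the carbanion carbon. Measured from the minimum at the reactant end of the path, every barrier here is an electronic energy at ωB97M-V/def2-TZVP//B3LYP-D3(BJ)/def2-SVP in the gas phase. The barriers on the card centre on a median of 8.9 kcal/mol and, for eight of ten, stay between 7.8 kcal/mol and 9.3 kcal/mol. With each member left out in turn, the median of the others misses its barrier by 0.4 kcal/mol on the mean and comes within two kcal/mol for 98% of them. Without this reaction in the count the card's median, its estimate, is 8.9 kcal/mol. The barrier that the calculation finds for this reaction is 8.9 kcal/mol. Against the card's middle eight tenths this barrier lies inside the span. Estimate and calculation agree to the tenth, where the card's mean error is 0.4 kcal/mol. At the saddle point, in eight of ten of the card's reactions C1-C2 measures between 2.41 Å and 2.47 Å; the card's estimate is 2.43 Å, the calculated length 2.42 Å.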